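Bonds to make and bonds to give up, as drawn in `CC=[C:3]=[O:4].CC(C)[C:8](C)=[C:1]=O>>C/C=[C:3]1\[O:4][C:1](=O)[C@@:8]1(C)C(C)C`: C8-C3 forms, C1-O4 forms, C8-C1 drops to a single bond and C3-O4 drops to a single bond. That is two new bonds between two molecules, and two double bonds that end as single bonds. I read it atom by atom.

One partner is the methyl-substituted ketene `CC=[C:3]=[O:4]`. Its C3 is the middle carbon of the ketene, double-bonded on one side to O4 and on the other to the carbon that carries a methyl group and a hydrogen. The other partner is the ketene `CC(C)[C:8](C)=[C:1]=O`. Its C1 is the middle carbon, double-bonded to its own oxygen and to C8, and C8 carries a methyl group and an isopropyl group.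

Now trace the atoms into the product `C/C=[C:3]1\[O:4][C:1](=O)[C@@:8]1(C)C(C)C`. C8 is joined to C3 and C1 is joined to O4, so C3, O4, C1 and C8 close a four-membered ring. C1 still carries its own oxygen as a carbonyl, and O4 is the ring atom bonded to it, so the ring is a lactone. C3 keeps its double bond to the carbon with the methyl group, and that double bond now stands outside the ring. C8 now bears four different groups: the methyl group, the isopropyl group, C1 and C3. It is a stereocentre, drawn in one configuration, and the double bond outside the ring is drawn in one geometry as well. Every atom of both partners ends up in the one product, with nothing split off. The two ketenes play different parts: one gives its middle carbon and its oxygen to the ring, the other its two ketene carbons.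

How high is the barrier to this ring closure?

No structure was relaxed in a solvent: each number there rests on single points at the gas-phase geometries and is set against the gas phase; energies are electronic, at B3LYP-D3(BJ)/def2-SVP, the barrier counted from the complex of the two partners; 0.5 kcal/mol or less counts as about the same.

For this step the calculation gives a barrier of 20.7 kcal/mol in the gas phase.

In the conductor-like model acetonitrile lowers the barrier by 5.2 kcal/mol and toluene lowers it by 2.8 kcal/mol.

In SMD acetonitrile lowers the barrier by 5.0 kcal/mol and toluene lowers it by 2.0 kcal/mol.

Between the conductor-like model and SMD the barrier differs most for toluene: by 0.8 kcal/mol, SMD's being the higher.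

By charge is meant the IAO charge.

The labelled atoms are C1, C3, C8 and O4 as drawn: at them C8-C3 and C1-O4 form, and C8-C1 and C3-O4 each drop to a single bond.

The labelled atoms bear 0.13 e more charge, whatever its sign, at the transition state than at the reactant end of the path.

Of every 100 steps computed alike whose labelled atoms bear over 0.10 e more charge, signs aside, at the transition state, acetonitrile in the conductor-like model lowers the barrier in 64, leaves it about the same in 20 and raises it in 16: this step is one of the 64 with the lower barrier; in SMD acetonitrile lowers this step's barrier.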